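`[Au+:5]<-1(<-[P:3](c2c(cccc2)-c2ccccc2)(C(C)(C)C)C(C)(C)C)<-[C:2](C)#[C:4]1c1c(c(N2CCN(CC2)C(=O)c2cc3c([nH]2)cccc3)ncc1)[NH2:1]`

Start at gold, Au5: it carries phosphorus P3 and, held side-on, the alkyne carbons C2 and C4, with a methyl group on C2. Here is the whole step: `[Au+:5]<-1(<-[P:3](c2c(cccc2)-c2ccccc2)(C(C)(C)C)C(C)(C)C)<-[C:2](C)#[C:4]1c1c(c(N2CCN(CC2)C(=O)c2cc3c([nH]2)cccc3)ncc1)[NH2:1]>>[Au:5](<-[P:3](C(C)(C)C)(c1ccccc1-c1ccccc1)C(C)(C)C)[C:4]1=[C:2]([NH2+:1]c2c(nccc21)N1CCN(CC1)C(=O)c1cc2c([nH]1)cccc2)C`. At the start Au5 bears a biphenylyl di-tert-butylphosphine. OrbMol v2 (a neural network potential) supplied the coordinates and energies. The system is a cation with one charge, taken without a counterion. Now look past the alkyne. C4 also bears a pyridine ring, the ring carbon beside that attachment bears the amino nitrogen N1, and the next ring carbon bears a piperazine, whose other nitrogen carries an indole carbonyl group. The step is the closure of a five-membered ring by a neighbouring heteroatom on a gold-bound alkyne. Which atoms move, then? By the drawing, C2-N1 forms, and Au5-C2 breaks. The drawing gives you the connections, yet it leaves the shape along the way open, and you have to ask about each part in turn. How far has N1 come at the saddle point? C2-N1 goes from 2.26 Å in the transition state to 1.52 Å at the end. And how does gold let go of C2? Au5-C2 is 2.29 Å at the start, 2.77 Å at the saddle and 3.07 Å at the end. Where does the gold hold go instead? Au5-C4 goes from 2.30 Å through 2.11 Å in the transition structure to 2.06 Å. What happens inside the alkyne? C4-C2 is 1.22 Å at the start, 1.26 Å at the transition state and 1.33 Å at the end. How does the angle at C4 open? The angle Au5-C4-C2 moves from 74° through 108° in the transition state to 129°. And the angle at gold? At the transition state the angle P3-Au5-C4 is 175°, at the end 176°. Now, how high is the climb? OrbMol v2 approximates ωB97M-V/def2-TZVPD; a small network trained at this level on like steps corrected its electronic energies. The electronic energies hold no zero-point energy. The measure is gas-phase electronic energy, from the starting form. On this scale you meet a saddle point 15.9 kcal/mol above the start. The path began from one initial conformer. And where does the path finish? Counted from the start, the final form is 3.3 kcal/mol lower. From there you face a return barrier of 19.2 kcal/mol. The remaining steps of the cycle were not computed.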